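Look at this step with me: `COC(=O)Oc1ccc([C:3]2=[CH:1][C:8](=[O:7])[C:5](=[O:2])[O:9]2)cc1>>COC(=O)Oc1ccc([C:3]([CH:1]=[C:8]=[O:7])=[O:9])cc1.[C-:5]#[O+:2]`. Which bonds have to go? Two of them, O9-C5 and C5-C8, and both belong to C5, the ring carbon that carries O2. As drawn, no new bond forms between atoms that were apart. The ring has five atoms, C3, C1, C8, C5 and O9, so breaking those two bonds opens it and releases C5 with O2 as a separate molecule. What becomes of the rest of the ring? O9-C3 rises to a double bond, C8-C1 rises to a double bond, and C1-C3 drops to a single bond, while in the departing molecule C5-O2 rises to a triple bond. The aryl group stays on C3 throughout. The step drawn here, read from left to right, is a loss of carbon monoxide from a furan-2,3-dione to an alpha-oxoketene.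

The saddle point and the minima on both sides were optimised at B3LYP-D3(BJ)/def2-SVP, and every other level you will meet here is a single point on those same structures. So what is open? How high is the barrier at each level, and how far does the number differ from one level to the next? And what happens to the reaction energy?

To talk about height you need a zero: barriers are counted from the reactant at its lowest located minimum; unless something else is named they are given in electronic energy, in the gas phase, at B3LYP-D3(BJ)/def2-SVP.

Take the shifts now, beginning with the two levels whose names share their first part. In electronic energy in the gas phase, the change from B3LYP-D3(BJ)/def2-SVP to M06-2X/6-311+G(d,p)//B3LYP-D3(BJ)/def2-SVP moves the barrier, counted from the reactant at its lowest located minimum, by 0.1 kcal/mol, which counts as about the same. For the second of that pair, in electronic energy in the gas phase, the change from B3LYP-D3(BJ)/def2-SVP to M06-2X/def2-TZVP//B3LYP-D3(BJ)/def2-SVP moves the barrier, counted from the reactant at its lowest located minimum, by 0.9 kcal/mol, which counts as about the same. Two levels remain. In electronic energy in the gas phase, the change from B3LYP-D3(BJ)/def2-SVP to PBE0-D3(BJ)/def2-TZVP//B3LYP-D3(BJ)/def2-SVP raises the barrier, counted from the reactant at its lowest located minimum, by 4.1 kcal/mol. And for the remaining one, in electronic energy in the gas phase, the change from B3LYP-D3(BJ)/def2-SVP to ωB97X-D/def2-TZVP//B3LYP-D3(BJ)/def2-SVP raises the barrier, counted from the reactant at its lowest located minimum, by 1.6 kcal/mol.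

Where, then, do the barriers themselves stand? Keeping the structures of the saddle point and of the minima on both sides as B3LYP-D3(BJ)/def2-SVP gave them, the barrier in electronic energy above the reactant at its lowest located minimum in the gas phase is 28.5 kcal/mol at B3LYP-D3(BJ)/def2-SVP, 28.4 kcal/mol at M06-2X/6-311+G(d,p), 29.4 kcal/mol at M06-2X/def2-TZVP, 32.6 kcal/mol at PBE0-D3(BJ)/def2-TZVP and 30.1 kcal/mol at ωB97X-D/def2-TZVP.

Now the reaction energies, in the same order of levels. The step comes with a reaction energy in electronic energy between the separate, relaxed molecules of the two sides at B3LYP-D3(BJ)/def2-SVP in the gas phase that comes to 24.0 kcal/mol. Beside it stand a reaction energy in electronic energy between the separate, relaxed molecules of the two sides at M06-2X/6-311+G(d,p)//B3LYP-D3(BJ)/def2-SVP in the gas phase that comes to 14.7 kcal/mol and a reaction energy in electronic energy between the separate, relaxed molecules of the two sides at M06-2X/def2-TZVP//B3LYP-D3(BJ)/def2-SVP in the gas phase that comes to 15.9 kcal/mol. Then come a reaction energy in electronic energy between the separate, relaxed molecules of the two sides at PBE0-D3(BJ)/def2-TZVP//B3LYP-D3(BJ)/def2-SVP in the gas phase that comes to 26.2 kcal/mol and a reaction energy in electronic energy between the separate, relaxed molecules of the two sides at ωB97X-D/def2-TZVP//B3LYP-D3(BJ)/def2-SVP in the gas phase that comes to 17.7 kcal/mol.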